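`[Pd+:4]([c:1]1c(nc(=O)n(c1)[C@H]1C[C@@H]([C@@H](C(=O)O)O1)O)O)(<-[P:5](c1ccccc1-c1ccccc1)(C(C)(C)C)C(C)(C)C)<-[OH:3][B-:2]([c:6]1ccc(F)cc1)(O)O`

On both sides of the step, Pd4 keeps the six-membered ring through C1, and O3 keeps its bonds to Pd4 and to B2. The step is `[Pd+:4]([c:1]1c(nc(=O)n(c1)[C@H]1C[C@@H]([C@@H](C(=O)O)O1)O)O)(<-[P:5](c1ccccc1-c1ccccc1)(C(C)(C)C)C(C)(C)C)<-[OH:3][B-:2]([c:6]1ccc(F)cc1)(O)O>>[Pd:4](<-[OH:3][B:2](O)O)([c:6]1ccc(F)cc1)([c:1]1cn(c(nc1O)=O)[C@@H]1O[C@H](C(=O)O)[C@@H](O)C1)<-[P:5](C(C)(C)C)(C(C)(C)C)c1c(-c2ccccc2)cccc1`. The step is a transmetalation from a bound boronate. The ring on C1 holds two nitrogens, a ring carbonyl and a hydroxy group, and one of its nitrogens carries a five-membered ring with one oxygen, a carboxylic acid and a hydroxy group. A neural network potential named OrbMol v2 gave both energies and geometries. Pd4 carries biphenylyl di-tert-butylphosphine through P5. In the starting form, B2 has four bonds: to O3, to two hydroxy groups and to C6 of a fluorophenyl ring. That fluorophenyl ring is the group that moves. In the end form, B2 has three oxygens and no carbon, and the fluorophenyl ring sits on Pd4 beside the ring on C1.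

The drawing leaves several questions open. How far does C6 stand from Pd4 at each point, and how far has it parted from B2 at the top? Which atoms face each other across Pd4 at the top? Does the bond from Pd4 to C1 move while the new bond forms? How does the shape at B2 change? What does the passage cost in energy?

C6 already touches Pd4 at the start, though the drawing shows no bond between the two. At the outset Pd4-C6 is 2.34 Å, at the top 2.15 Å, at the finish 2.01 Å. C6-B2 is 1.65 Å at the outset and 1.97 Å at the top. The bond Pd4-C6 is completed, and C6-B2 is lost. At the top C6 stands opposite P5, and O3 opposite C1. The angle P5-Pd4-C6 goes from 171° at the top to 174° at the finish. The angle C1-Pd4-C6 moves from 98° at the outset to 86° at the top and to 80° at the finish. Pd4-C1 reads 2.01 Å at the top, against 2.00 Å at the outset and 2.00 Å at the finish. The total of the angles between the oxygens at B2 goes from 329° at the outset to 341° at the top and to 360° at the finish.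

The potential approximates ωB97M-V in def2-TZVPD. The energies of the same three points complete the picture. The zero is the starting form, in gas-phase electronic energy. The path from start to end passes through a saddle point 11.0 kcal/mol above the start. The path was followed from a single initial conformer. The end lies 5.5 kcal/mol below the start, and the finish faces a return barrier of 16.5 kcal/mol. No further arrangement of the groups round palladium was computed.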